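Let us begin with what the forecaster had on the board: the structures, the bonds that change, the level, the medium and the question. What it could not see was any energy, any length or any bond order from the calculation. Here is the step as drawn: `C[C:7]1(C)[S:5][CH:6]=[CH:8][CH:4]=[C:2]1c1ncco1>>C[C:7](C)=[C:2](c1ncco1)/[CH:4]=[CH:8]\[CH:6]=[S:5]`. As drawn, from left to right, this step is a six-electron ring opening of a 2H-thiopyran, in which the bond from sulfur to the saturated ring carbon breaks, to an open-chain thiocarbonyl compound with a cis middle double bond.

Let us read the left side together. The ring has six atoms: S5, C6, C8, C4, C2 and C7. C7 is the saturated ring carbon and carries two methyl groups, while C2 carries the oxazole ring. The ring double bonds are C6-C8 and C4-C2. Going to the right side, S5-C7 breaks, and no new bond forms between separate atoms. S5-C6 rises to a double bond, C7-C2 rises to a double bond and C4-C8 rises to a double bond. Meanwhile C2-C4 drops to a single bond and C8-C6 drops to a single bond.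

What barrier should such an opening have? From the structures one would expect the two methyl groups on C7 to help, since the departing carbon would end up in a tetrasubstituted alkene. The forecaster reasoned that the oxazole ring on C2 would extend conjugation in the open triene. Against that, the forecaster argued that the new carbon-sulfur double bond should be weak next to the carbon-carbon bonds consumed, so the opening should be somewhat uphill. The forecaster reasoned that sulfur bonds break over long distances, so the transition state should need considerable stretching of S5-C7. The forecaster judged the barrier from these opposing effects. The forecaster assumed an uphill reaction with a pi reorganisation synchronous with the bond breaking, so it pictured a central transition state.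

Now we turn to what the calculation gives. Unless something else is named, barriers are counted from the minimum at the reactant end of the path and given in electronic energy, in the gas phase, at ωB97M-V/def2-TZVP//B3LYP-D3(BJ)/def2-SVP. The ring opening comes with a 25.7 kcal/mol reaction energy in electronic energy between the minima at the two ends of the path at ωB97M-V/def2-TZVP//B3LYP-D3(BJ)/def2-SVP in the gas phase. For the climb itself we have a barrier of 30.6 kcal/mol in electronic energy above the minimum at the reactant end of the path at ωB97M-V/def2-TZVP//B3LYP-D3(BJ)/def2-SVP in the gas phase. The blind forecast of 27.0 kcal/mol for the barrier in electronic energy above the minimum at the reactant end of the path at ωB97M-V/def2-TZVP//B3LYP-D3(BJ)/def2-SVP in the gas phase turned out 3.6 kcal/mol too low.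

Next comes the bond that breaks. The optimised structures have S5-C7 measuring 1.87 Å at the reactant end of the path and S5-C7 measuring 2.73 Å at the transition state. The forecast of 2.35 Å for S5-C7 turned out 0.38 Å too short.

How far has the rest of the ring come at that point? The bond orders are of Wiberg's kind, in the IAO basis and the charges are IAO charges, at B3LYP-D3(BJ)/def2-SVP. We take the two atoms of the breaking bond and look at their charges, where we find a charge of 0.18 e on S5 at the reactant end of the path and a charge of -0.06 e on S5 at the transition state. On the carbon partner we read a charge of 0.00 e on C7 at the reactant end of the path and a charge of 0.14 e on C7 at the transition state. Now we go around the ring bond by bond. For the three bonds drawn double on the right, the calculation has an S5-C6 bond order of 1.62, a C7-C2 bond order of 1.42 and a C4-C8 bond order of 1.53. The two bonds drawn single on the right come to a C2-C4 bond order of 1.24 and a C8-C6 bond order of 1.31. The bond that breaks stands at an S5-C7 bond order of 0.22, and S5-C7 has made 79% of its change in bond order. The blind forecast that the transition state would be central does not hold: this is a late transition state.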